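How close do the two reacting carbons stand at the transition state of this ring closure, and what does reaching that geometry cost? The step as drawn is `COC[C@H]1O[C@H]([C@@H]([C@@H]1O)O)n1c2c(c(ncn2)Nc2c[c:4]c(OC[CH:9]=[CH2:1])c(F)c2)nc1>>c12c(Nc3c[c:4]4c(OC[CH:9][CH2:1]4)c(c3)F)ncnc1n([C@@H]1O[C@H](COC)[C@@H](O)[C@H]1O)cn2`. The drawing shows a six-membered ring closure by an aryl radical onto an allyl group. In the reactant, C4 is the aryl carbon that bears the radical, and it carries no hydrogen. One of its ring neighbours bears the oxygen of the allyl ether, and the next carbon round that side carries fluorine. The allyl chain runs from that oxygen through a methylene group to C9 and on to the terminal methylene carbon C1, which bears nothing but hydrogen. The amine nitrogen that links the ring to the heterocycle and its sugar stands on a ring carbon that is not adjacent to C4. In the product, C1 is bonded to both C4 and C9, and the radical sits on C9. C1-C4 forms, C1-C9 falls to a single bond, and no bond breaks as drawn. The drawing leaves two questions open: how long is the forming bond at the saddle point, and how much of the change in the alkene bond is visible there? The calculation places C1-C4 at 2.33 Å at the saddle, beside a C1-C4 length of 1.51 Å in the path's last minimum. The alkene bond of the allyl group shows C1-C9 measuring 1.32 Å at the path's start, C1-C9 at 1.34 Å at the transition state and C1-C9 at 1.48 Å at the product end of the path. Now to the cost: gas-phase electronic energy is meant, measured from the starting minimum. Behind the energies and geometries stands OrbMol v2, a neural network potential. How high is the climb? The closure carries a 6.8 kcal/mol barrier. And where does the step finish? The calculation gives a reaction energy of -39.0 kcal/mol, from one end of the path to the other. The path was traced from one initial conformer. The potential imitates ωB97M-V in def2-TZVPD.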